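The bonds at stake in `C[C:4]1=[C:6](c2ccccn2)[C@H:1]2CC[C@@H:8]1[C:7]2=[O:3]>>C[C:4]1=[CH:8]CC[CH:1]=[C:6]1c1ccccn1.[C-:7]#[O+:3]` are C1-C7 and C8-C7, and both break, which takes the carbonyl carbon C7 and its oxygen O3 out of the molecule. No bond forms between atoms that start apart. The starting material is a ketone that carries a six-membered carbon ring. Within that ring, C1 and C8 each bear one hydrogen and are linked through a chain of two methylene groups. The carbonyl carbon C7 is bonded to both of them, which gives a one-carbon link between C1 and C8 across the ring. C1 is also bonded to C6, and C8 to C4, while C4 and C6 share a double bond. C4 bears a methyl group. C6 bears a pyridine ring, attached through the carbon next to the ring nitrogen. In the reaction, C1-C6 rises to a double bond, C4-C8 rises to a double bond, and C6-C4 drops to a single bond. The product is a conjugated diene in which C1 and C8 are now alkene carbons, each with its one hydrogen. C7-O3 rises to a triple bond in the departing carbon monoxide, drawn with a negative charge on C7 and a positive charge on O3.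

For this reaction's class there is a card (a summary in numbers, counted over reactions of one class), made from 33 reactions that we computed ourselves; as drawn, each is a cheletropic loss of carbon monoxide from a cyclic ketone to a diene; all of them start from a 7-norbornenone with groups on both carbons of the double bond; their size: 15 to 19 non-hydrogen atoms in all. All energies here are electronic, at ωB97M-V/def2-TZVP//B3LYP-D3(BJ)/def2-SVP in the gas phase, and a barrier is measured from the minimum at the reactant end of the path. Half of the card's barriers lie under 38.1 kcal/mol, half over it; the middle eight tenths reach from 35.6 kcal/mol to 39.3 kcal/mol. The card's test on itself: each member is left out in turn and given the median of the others; the mean absolute error is 1.2 kcal/mol, and 82% of the estimates lie within two kcal/mol. Made without this reaction, the estimate is 38.1 kcal/mol. Computed for this reaction itself, the barrier is 39.7 kcal/mol. The range of eight in ten of the card's barriers has this one over its upper end. The estimate stands 1.6 kcal/mol too low, which is larger than the 1.2 kcal/mol that the card errs by on the mean. The card tells the two breaking bonds by their length: in each of its reactions the shorter one and the longer one; at the saddle point, the shorter breaking bond (C1-C7 here) spans 1.96 Å to 2.10 Å over the card's middle eight tenths, is estimated at 2.05 Å and calculated at 2.01 Å; the longer breaking bond (C8-C7 here) spans 2.11 Å to 2.27 Å over the card's middle eight tenths, is estimated at 2.15 Å and calculated at 2.19 Å.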